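Notes to self on what "the barrier" means for this cycloaddition, `F[C:8]([CH:4]=[CH2:5])=[CH2:1].C=CC(=O)[CH:2]=[CH2:7]>>C=CC(=O)[C@@H:2]1[CH2:1][C:8](F)=[CH:4][CH2:5][CH2:7]1`.

Start with the groups. In the diene `F[C:8]([CH:4]=[CH2:5])=[CH2:1]` the fluorine sits on C8, an inner carbon of the four-carbon chain C1, C8, C4, C5; both ends, C1 and C5, are plain methylene carbons. In the partner `C=CC(=O)[CH:2]=[CH2:7]` the reacting double bond is C7-C2. C2 carries the carbonyl group, and C7 is an unsubstituted methylene end. On the other side of that carbonyl group hangs a second vinyl group, which is still there, untouched, in the product `C=CC(=O)[C@H]1CCC=C(F)C1`.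

Now the bookkeeping. C5-C7 forms and C1-C2 forms, so a six-membered carbocycle closes. C5-C4, C8-C1 and C7-C2 each drop to a single bond, and C4-C8 rises to a double bond, which leaves the fluorine on an alkene carbon of the new ring. At the saddle point the reacting atoms form a ring of six, the diene is s-cis and the approach is endo.

What is open: how high is the climb, from where is it counted, and what number does each level give for the same geometries?

Convention before any number: energies are given in electronic energy at ωB97M-V/def2-TZVP//B3LYP-D3(BJ)/def2-SVP in the gas phase, unless something else is named, and a barrier is counted from the separated molecules. On that footing the calculation gives a 16.0 kcal/mol barrier in electronic energy above the separated molecules at ωB97M-V/def2-TZVP//B3LYP-D3(BJ)/def2-SVP in the gas phase.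

The starting point of the count comes next. What does the same saddle point look like from the other starting point? It has a 17.9 kcal/mol barrier in electronic energy above the complex of the two partners at ωB97M-V/def2-TZVP//B3LYP-D3(BJ)/def2-SVP in the gas phase. How far apart do the two zeros lie at the level of the geometry itself? Here counted from the complex of the two partners the barrier in electronic energy at B3LYP-D3(BJ)/def2-SVP in the gas phase is 3.5 kcal/mol higher than counted from the separated molecules. Keep basis-set superposition in mind: with a double-zeta basis, partners that sit close use each other's basis functions, so the complex and the saddle point both come out a few kcal/mol too low relative to the separated molecules.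

Then the level of theory, with geometries kept fixed throughout. Side by side, the barrier in electronic energy above the separated molecules in the gas phase, always with the saddle point and the minima on both sides as optimised at B3LYP-D3(BJ)/def2-SVP, comes to 9.2 kcal/mol at B3LYP-D3(BJ)/def2-SVP, 18.7 kcal/mol at B3LYP/6-31G(d), 11.9 kcal/mol at M06-2X/6-31G(d), 16.5 kcal/mol at ωB97X-D/def2-TZVP and 16.0 kcal/mol at ωB97M-V/def2-TZVP. The shifts against the geometry's own level are worth writing down one at a time, for quick reference. To begin with, going from B3LYP-D3(BJ)/def2-SVP to M06-2X/6-31G(d)//B3LYP-D3(BJ)/def2-SVP, in electronic energy in the gas phase, raises the barrier, counted from the separated molecules, by 2.7 kcal/mol. Next, going from B3LYP-D3(BJ)/def2-SVP to ωB97X-D/def2-TZVP//B3LYP-D3(BJ)/def2-SVP, in electronic energy in the gas phase, raises the barrier, counted from the separated molecules, by 7.3 kcal/mol. Finally, going from B3LYP-D3(BJ)/def2-SVP to B3LYP/6-31G(d)//B3LYP-D3(BJ)/def2-SVP, in electronic energy in the gas phase, raises the barrier, counted from the separated molecules, by 9.4 kcal/mol.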